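`C=[c:6]1[c:3](=O)/[c:2]1=[CH:1]/C`

We start with what hangs on the atoms that matter: C6 carries a methylene end, C3 carries the oxygen, and C1 carries a methyl group and one hydrogen, all of it drawn in `C=[c:6]1[c:3](=O)/[c:2]1=[CH:1]/C>>C=[C:6]1[CH:1](C)[C:2]1=[C:3]=O`.

Let us take the two sides of the arrow in turn. On the left the ring has three atoms, C2, C3 and C6, and each of them is trigonal as drawn. C1 stands outside that ring, joined to C2 by a double bond. On the right the ring again has three atoms, but now they are C1, C2 and C6. C3 has left the ring and stands on C2 with its oxygen, as a ketene. The methylene end stays on C6, and the methyl group stays on C1, which is now a ring carbon.

Now we count the changes on the board. C6-C1 forms, and C3-C6 breaks. C2-C1 drops to a single bond, and C3-C2 rises to a double bond. So C6 moves its bond from C3 to C1, across C2.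

Before any number, let us hear what the structures alone suggest. From the drawing one would expect the oxygen on C3 to take up electron density as C3-C6 loosens. The forecaster thought that the methylene end would make C6 nucleophilic. It assumed that the methyl group would support positive or radical character on C1. The forecaster reasoned that C3-C6 would therefore stretch first and that C6 would swing over to C1 only then. The forecaster concluded that the path would run in two stages through one saddle. It expected that saddle to sit midway, with the old bond largely broken and the new one still long. The forecaster argued that forming the ketene and the polar stabilization on offer would keep the barrier down for a thermal shift.

Now we walk the path from the reactant end, and two conventions go up on the board. Barriers are counted from the minimum at the reactant end of the path; unless something else is named they are given in electronic energy, in the gas phase, at B3LYP-D3(BJ)/def2-SVP. The charges are IAO charges and the bond orders are of Wiberg's kind, in the IAO basis. In the calculation the reacting atoms C1, C2, C3 and C6 form a ring of four atoms at the transition state.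

Where along the path does that transition state lie? The transition state comes at 32% of the stretch of the path in which the bonds change. Our eyes go to the two bonds on C6 at that saddle. 32% into the stretch of the path in which the bonds change, the electronic energy at B3LYP-D3(BJ)/def2-SVP in the gas phase stands at 44.1 kcal/mol above the minimum at the reactant end of the path; C6-C1 is 2.00 Å long (bond order 0.44), C3-C6 is 1.51 Å long (0.85). Turning to its position on the path, the blind forecast that the transition state would be central does not hold: judged by how far the bond changes have come, the transition state is early.

How high is this saddle? The climb comes out as a 44.1 kcal/mol barrier in electronic energy above the minimum at the reactant end of the path at B3LYP-D3(BJ)/def2-SVP in the gas phase. Beside it stands a 39.5 kcal/mol barrier in electronic energy above the minimum at the reactant end of the path at ωB97M-V/def2-TZVP//B3LYP-D3(BJ)/def2-SVP in the gas phase. The blind forecast of 28.0 kcal/mol for the barrier in electronic energy above the minimum at the reactant end of the path at B3LYP-D3(BJ)/def2-SVP in the gas phase lies 16.1 kcal/mol under the calculated value.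

Let us go back to the two bonds on C6. Do they change together or one after the other? C6-C1 is half changed at 37% of the stretch of the path in which the bonds change, and C3-C6 is half changed at 64% of that stretch. The blind forecast that C3-C6 would change before C6-C1 along the path does not hold: along the path C3-C6 lags behind C6-C1. Regarding the overall form of the path, the forecast that the path would run in two stages does not hold: the path has a single stage.

What do we see around C6 on the other side of the saddle? 99% into the stretch of the path in which the bonds change, the electronic energy at B3LYP-D3(BJ)/def2-SVP in the gas phase stands at 7.1 kcal/mol above the minimum at the reactant end of the path; C6-C1 is 1.45 Å long (bond order 0.99), C3-C6 is 2.17 Å long (0.13). The point at 99% of that stretch is not the path's end: its energy stands 16.6 kcal/mol above the minimum at the product end of the path. The calculation gives a reaction energy in electronic energy between the minima at the two ends of the path at B3LYP-D3(BJ)/def2-SVP in the gas phase that comes to -9.5 kcal/mol.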